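The bonds to make in `O=C1CC[N+:5](=[CH2:9])[N-:4]1.C/[CH:6]=[N:1]/C>>C[C@H:6]1[N:4]2C(=O)CC[N:5]2[CH2:9][N:1]1C` are C9-N1 and N4-C6. Along the way C9-N5 drops to a single bond, and N1-C6 drops to a single bond as well. As drawn, from left to right, this step is a 1,3-dipolar cycloaddition of an azomethine imine to an imine.

Partner A is `[CH2:9]=[N+:5]1CCC(=O)[N-:4]1`, which bears N4, N5 and C9, and partner B is `C/[CH:6]=[N:1]/C`, which bears N1 and C6. The ring of partner A has five atoms and holds a carbonyl group. N5 carries the formal positive charge and the methylene end C9, while N4 carries the formal negative charge and is bonded to the carbonyl carbon. In partner B, C6 bears a methyl group and a hydrogen, and N1 bears a methyl group. C9 has to meet N1, and N4 has to meet C6.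

Does an intermediate lie between the two bond formations, or is there one passage from the partners to the product? In the calculation, the path has a single stage.

How long are the forming bonds at the saddle point? The optimised structure has the exo shape, with 1.94 Å for C9-N1 and 2.30 Å for N4-C6 at the transition state. The path ends with C9-N1 at 1.46 Å at the product end of the path and N4-C6 at 1.47 Å.

Charges are IAO charges and bond orders are Wiberg bond orders in the IAO basis, at B3LYP-D3(BJ)/def2-SVP. How far has each bond come at the saddle point? The forming bonds show a bond order of 0.46 for C9-N1 at the transition state and a bond order of 0.25 for N4-C6. In terms of progress, C9-N1 stands at 44% of its change in bond order, and N4-C6 stands at 25% of its change in bond order. Along the path N4-C6 lags behind C9-N1. The two bonds drawn double in the partners stand at a bond order of 1.37 for C9-N5 at the transition state and a bond order of 1.56 for N1-C6.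

Where between the partners and the product does this point lie? The two forming bonds have made 35% of their change in bond order on average at the transition state, and the transition state is early.

Which partner gives electrons on the way there? Partner B has given up 0.07 e of charge at the transition state, and partner A has taken up 0.07 e of charge at the transition state.

How high is the climb? What follows is electronic energy at ωB97M-V/def2-TZVP on geometries from B3LYP-D3(BJ)/def2-SVP in the gas phase wherever nothing else is named, with each barrier counted from the separated molecules. The calculation gives a barrier in electronic energy above the separated molecules at ωB97M-V/def2-TZVP//B3LYP-D3(BJ)/def2-SVP in the gas phase that comes to 7.5 kcal/mol.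

What does it cost to bend each partner into shape, and what comes back from their contact? The 14.9 kcal/mol of electronic energy to distort partner A, the 5.5 kcal/mol of electronic energy to distort partner B and the electronic interaction energy of -16.8 kcal/mol between them add up to the barrier of 3.6 kcal/mol in electronic energy above the separated molecules at B3LYP-D3(BJ)/def2-SVP in the gas phase.

Where does the step end? The bicyclic product lies at the close of the path, with a reaction energy in electronic energy between the separate, relaxed molecules of the two sides at ωB97M-V/def2-TZVP//B3LYP-D3(BJ)/def2-SVP in the gas phase that comes to -33.6 kcal/mol.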